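`C[C:3]#[N+:5][N-:2]c1ccccc1.N#CC[N:6]=[CH2:1]`

Study notes, for later. Start with the ring of five atoms in which the bonds change: C3, N5, N2, C1 and N6. Here is the reaction as drawn: `C[C:3]#[N+:5][N-:2]c1ccccc1.N#CC[N:6]=[CH2:1]>>C[C:3]1=[N:5][N:2](c2ccccc2)[CH2:1][N:6]1CC#N`. As drawn, from left to right, this step is a 1,3-dipolar cycloaddition of a nitrile imine to an imine.

Going through the left side atom by atom. In `C[C:3]#[N+:5][N-:2]c1ccccc1` the chain runs from the methyl group to C3, on to N5 and on to N2, and N2 carries the phenyl ring. N5 has the formal plus charge and N2 the formal minus charge. C3-N5 is drawn as a triple bond. In `[CH2:1]=[N:6]CC#N` C1 is a methylene end, double-bonded to N6, and N6 carries the cyanomethyl group.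

Now the right side. The product `C[C:3]1=[N:5][N:2](c2ccccc2)[CH2:1][N:6]1CC#N` holds a five-membered ring and carries no formal charges. C3 keeps its methyl group, N2 its phenyl ring and N6 its cyanomethyl group. Two bonds form: C3-N6 and N2-C1. The ring closes through these two. N6-C1 drops to a single bond. C3-N5 is drawn as a double bond on this side.

Two conventions for everything below. What follows is electronic energy at B3LYP-D3(BJ)/def2-SVP in the gas phase, with each barrier counted from the complex of the two partners, wherever nothing else is named. Also, by bond order is meant the Wiberg bond order in the IAO basis.

Now along the path, going from the reactant end towards the product end. The pairs of atoms to look at are C3 with N6 and N2 with C1. 26% into the stretch of the path in which the bonds change, the electronic energy at B3LYP-D3(BJ)/def2-SVP in the gas phase stands at 8.7 kcal/mol above the complex of the two partners; C3-N6 is 2.27 Å long (bond order 0.19), N2-C1 is 2.35 Å long (0.19).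

Where on this stretch does the transition state lie? The transition state lies at 31% of the stretch of the path in which the bonds change. How high is the climb to that point? The calculation finds a barrier of 9.0 kcal/mol at B3LYP-D3(BJ)/def2-SVP in the gas phase, in electronic energy, above the complex of the two partners. Right beside it stands a barrier of 10.8 kcal/mol at ωB97M-V/def2-TZVP//B3LYP-D3(BJ)/def2-SVP in the gas phase, in electronic energy, above the complex of the two partners. And is this transition state early or late? Early or late is judged here by the bond orders: on average the two forming bonds have come 24% of their way at the transition state (early under 40%, late over 60%), which makes it early; the place on the way, in per cent of the stretch, is a second measure. As for the path as a whole, along the path the bonds change in one stage.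

C3, N6, N2 and C1 are the atoms to look at once more. 51% into the stretch of the path in which the bonds change, the electronic energy at B3LYP-D3(BJ)/def2-SVP in the gas phase stands at 1.2 kcal/mol above the complex of the two partners; C3-N6 is 1.80 Å long (bond order 0.66), N2-C1 is 2.10 Å long (0.48). The point at 51% of that stretch is not the path's end: its energy stands 49.5 kcal/mol above the minimum at the product end of the path. The step as a whole has a -48.3 kcal/mol reaction energy at B3LYP-D3(BJ)/def2-SVP in the gas phase, in electronic energy, between the minima at the two ends of the path.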